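`O=C(c1ncn2c(n(-c3ccc(cc3)[N+]([O-])=O)[n:2][n:6]c12)=O)N.[CH3:1][Br:4]`

How much does it cost to shift the methyl carbon C1 from Br4 onto ring nitrogen N6 of this fused bicycle?

The drawing: `O=C(c1ncn2c(n(-c3ccc(cc3)[N+]([O-])=O)[n:2][n:6]c12)=O)N.[CH3:1][Br:4]>>c1(C(=O)N)ncn2c(=O)n(-c3ccc([N+]([O-])=O)cc3)[n:2][n+:6]([CH3:1])c12.[Br-:4]`.

The drawing shows a halide displacement at carbon by a pyridine-type ring nitrogen.

Two bonds change as drawn: N6-C1 forms and C1-Br4 breaks. The substrate is a five-membered ring fused to a six-membered ring. The six-membered ring holds a carbonyl group and a nitrogen bearing the nitrophenyl group; the five-membered ring carries the amide group. N6 has two ring neighbours, N2 and a fusion carbon. N2 is bonded to the nitrogen with the nitrophenyl group. C1 carries three hydrogens and Br4. In the product, N6 bears the methyl group and a formal positive charge, and bromide stands apart as the anion.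

Open questions, to work through one at a time. How long are the two reacting bonds at the transition state? Which partner gives up charge there? What happens at N2-N6, right beside the reacting nitrogen? And what is the barrier?

Lengths come first. On the bromomethane side, the calculation finds C1-Br4 at 1.95 Å at the start of the path. The optimised saddle structure has an N6-C1 distance of 1.81 Å and C1-Br4 at 2.60 Å in the transition structure. For the new bond in the product, the figure is N6-C1 measuring 1.47 Å at the end of the path.

Note to self on definitions: bond orders (Wiberg) and charges are from GFN2-xTB.

Now the bond orders of the two reacting bonds. The saddle structure carries N6-C1 with a bond order of 0.57 in the transition state and C1-Br4 with a bond order of 0.33. Then the ring neighbour of N6: computed, there is N2-N6 with a bond order of 1.48.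

Which partner gives electrons? The substrate has given up charge at the transition state, and the bromomethane has taken up charge at the transition state.

That leaves the opening question, and the conventions go down here. For the record, gas-phase free energy (1 atm, 298 K, Grimme's treatment of low modes) is meant, measured from the complex of both partners, save where noted.

The source of energies and geometries is OrbMol v2, a neural network potential.

The cost of the step comes out as a barrier of 53.1 kcal/mol. The barrier rests on one initial conformer. The potential was fitted to ωB97M-V/def2-TZVPD.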